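Which groups sit on the reacting atoms of `[CH3:9][OH:7].COC(OC)/[CH:5]=[N:3]/C>>[CH2:9]=[O:7].COC(OC)[CH2:5][NH:3]C`? In methanol, `[CH3:9][OH:7]`, C9 carries three hydrogens, H9 among them, and the hydroxyl group, whose hydrogen is H7 on O7. In the imine, `C/[N:3]=[CH:5]/C(OC)OC`, C5 and N3 share a double bond; N3 carries a methyl group, and C5 carries one hydrogen and a carbon that bears two methoxy groups.

The step drawn here, read from left to right, is an uncatalysed transfer of two hydrogens from an alcohol to an imine.

Which bonds change between these atoms? H9 passes from C9 to C5: H9-C9 breaks and H9-C5 forms. H7 passes from O7 to N3: O7-H7 breaks and H7-N3 forms.

What becomes of the two bonds between the heavy atoms? C9-O7 rises to a double bond. The product on that side is formaldehyde, `[CH2:9]=[O:7]`. C5-N3 drops to a single bond. The product on the other side is the amine `C[NH:3][CH2:5]C(OC)OC`, where N3 carries the former H7 beside its methyl group and C5 carries two hydrogens, the former H9 among them.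

Barriers are told in electronic energy, at B3LYP-D3(BJ)/def2-SVP; the structures are the gas-phase ones throughout, and a solvent model is laid on them in single-point calculations; barriers are heights above the separated molecules. For this step the calculation gives a barrier of 19.7 kcal/mol in the gas phase and of 20.3 kcal/mol in a conductor-like polarizable continuum model of toluene: the change of medium shifts the barrier by +0.6 kcal/mol. Taking the 167 counted steps of the class together, a median shift of +0.8 kcal/mol is found, and a span of +0.4 kcal/mol to +1.1 kcal/mol for eight of ten; this step, itself counted, lies within that span. For a further step that belongs to this class, the barrier in the gas phase plus 0.8 kcal/mol serves as the estimate of the one in the conductor-like model of toluene, in most cases within 0.4 kcal/mol, the farthest that the span runs from its median; no error of a continuum model is in that margin, only the spread of the shift. Taking this step as the case, 19.7 kcal/mol plus 0.8 kcal/mol is 20.5 kcal/mol; computed in the conductor-like model of toluene, the barrier is 20.3 kcal/mol, and that leaves 0.2 kcal/mol, inside the margin; without the 0.8 kcal/mol of the rule the gap is 0.6 kcal/mol.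

How often such an estimate holds was counted on some computed cases of the class; for further cases it may hold less often.

This step's gas-phase barrier is better taken from ωB97M-V/def2-TZVP, which on the same geometries gives 30.5 kcal/mol.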